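`C/[N+:8]([CH2-:9])=[CH:4]\C#N.CC(=O)[C:2]#[CH:1]`

Let us start with the bonds. C4-C2 forms and C9-C1 forms, so the ylide `[CH2-]/[N+](C)=C/C#N` and the alkynone `C#CC(C)=O` close up into the five-membered ring of `CC(=O)C1=CCN(C)[C@@H]1C#N`. In the drawing the triple bond of the alkyne ends as a double bond inside that ring, and the N8-C4 double bond of the ylide ends as a single bond. There is one saddle point to talk about, and still we can ask: how high is its barrier, in which kind of energy, and counted from where?

We need a convention before any energy goes on the board: unless something else is named, an energy here is an electronic energy at ωB97M-V/def2-TZVP on geometries from B3LYP-D3(BJ)/def2-SVP in the gas phase, and a barrier is counted from the separated molecules. With that settled, the calculation finds a barrier in electronic energy above the separated molecules at ωB97M-V/def2-TZVP//B3LYP-D3(BJ)/def2-SVP in the gas phase that comes to -3.4 kcal/mol.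

What happens as we walk through the kinds of energy? With the vibrational ground state included we have a barrier in electronic energy with zero-point energy above the separated molecules at ωB97M-V/def2-TZVP//B3LYP-D3(BJ)/def2-SVP in the gas phase that comes to -2.0 kcal/mol. The enthalpy of activation is the heat content of the saddle point minus that of the starting point, thermal terms included. For our saddle point this is a barrier in enthalpy above the separated molecules at ωB97M-V/def2-TZVP//B3LYP-D3(BJ)/def2-SVP in the gas phase that comes to -2.5 kcal/mol. Then the free energy, where we write down a barrier in free energy (harmonic, 1 atm) above the separated molecules at ωB97M-V/def2-TZVP//B3LYP-D3(BJ)/def2-SVP in the gas phase that comes to 10.5 kcal/mol. How do the soft vibrations matter? Treating them the other way, we get a barrier in free energy (low modes after Grimme, 1 atm) above the separated molecules at ωB97M-V/def2-TZVP//B3LYP-D3(BJ)/def2-SVP in the gas phase that comes to 11.1 kcal/mol. And the standard state? Back with the harmonic treatment, the computed value is a barrier in free energy (harmonic, 1 M) above the separated molecules at ωB97M-V/def2-TZVP//B3LYP-D3(BJ)/def2-SVP in the gas phase that comes to 8.6 kcal/mol.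

Now the second question: from where do we count? The two molecules meet on their way to the saddle point, and what they form there is a starting point of its own. Seen from there, the same saddle point shows a barrier in electronic energy above the complex of the two partners at ωB97M-V/def2-TZVP//B3LYP-D3(BJ)/def2-SVP in the gas phase that comes to 3.3 kcal/mol. In free energy we find a barrier in free energy (harmonic, 1 M) above the complex of the two partners at ωB97M-V/def2-TZVP//B3LYP-D3(BJ)/def2-SVP in the gas phase that comes to 4.9 kcal/mol. How far apart do the two zeros lie on the surface where the geometries were optimised? There, counted from the complex of the two partners the barrier in electronic energy at B3LYP-D3(BJ)/def2-SVP in the gas phase is 8.7 kcal/mol higher than counted from the separated molecules. Keep basis-set superposition in mind: with a double-zeta basis, partners that sit close use each other's basis functions, so the complex and the saddle point both come out a few kcal/mol too low relative to the separated molecules.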